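`C[CH:2]([NH:1][CH2:4]N)[CH2:9]O`

The bonds of this step change in a ring of five reacting atoms at the saddle point, H4, C4, N1, C2 and C9, in the reaction `C[CH:2]([NH:1][CH2:4]N)[CH2:9]O>>C[CH-:2]/[NH+:1]=[CH:4]\N.O[CH3:9]`. The bonds that change in this step: a carbon-hydrogen bond forms, a carbon-carbon bond breaks, a carbon-hydrogen bond breaks and a carbon-nitrogen single bond becomes a double bond; the members of its class, steps that start from one molecule, drawn from two public data sets and recomputed here, share this pattern. The sorting looks at the changing bonds and at which of them share an atom, at nothing beyond in the molecule; the members hold up to 10 non-hydrogen atoms. The reactant is one open-chain molecule, a secondary amine in which N1 joins C2 and C4 and bears one hydrogen. C2 is a branching carbon: besides N1 and its own hydrogen it bears a methyl group and a hydroxymethyl group, whose carbon is C9. C4 is a methylene carbon between N1 and a primary amino group, and H4 is one of its two hydrogens. Two bonds break, C2-C9 and C4-H4, and one forms, C9-H4. The hydroxymethyl group parts from C2 as a separate molecule, and with the former H4 on C9 that molecule is methanol. In the other product C4-N1 rises to a double bond, N1 carries a formal positive charge and C2 a formal negative charge. These two charges stand on neighbouring atoms, and C4 now bears one hydrogen beside the amino group. The two barriers are taken from the minimum at the reactant end of the path; one level serves throughout, B3LYP-D3(BJ)/def2-SVP in the gas phase, for geometries and harmonic frequencies too; in this class one molecule passes through the saddle point. At absolute zero the vibrations still hold energy, the zero-point energy; its change up to the saddle point corrects the electronic barrier. -5.9 kcal/mol: that is the correction of this step, whose barrier is 81.3 kcal/mol in electronic energy and 75.4 kcal/mol with zero-point energy. Over 69 counted steps of the class: a median correction of -5.8 kcal/mol, -6.5 kcal/mol to -4.4 kcal/mol for four in five; this step's correction lies inside that range. An estimate for a further step of the class: its electronic barrier with 5.8 kcal/mol taken off, give or take 1.4 kcal/mol; at least four counted steps in five bear that out. Checked on this step itself: 75.5 kcal/mol from the rule, 75.4 kcal/mol from the calculation, a distance of 0.1 kcal/mol, inside the margin. On the same geometries the more reliable ωB97M-V/def2-TZVP gives this step an electronic barrier of 89.5 kcal/mol.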